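What does the barrier of `c1cc([C@@H:2]2[CH:1]=[CH:8][CH2:6][N:3]=[N:9]2)ccn1>>c1cc(/[CH:2]=[CH:1]/[CH:8]=[CH2:6])ccn1.[N:9]#[N:3]` read in two kinds of calculation, and what do I allow for on a next step of its class?

The bonds to break are C2-N9 and C6-N3, the two ring bonds that tie the nitrogen pair to carbon; every other change is one of bond order between atoms that stay joined. As drawn, from left to right, this step is a retro-Diels-Alder loss of dinitrogen from a 3,6-dihydropyridazine to a diene.

Let us read the reactant slowly. It is a six-membered ring of four carbons and two nitrogens, running C2, C1, C8, C6, N3, N9 and back to C2. N3 and N9 are joined by a double bond, and C1 and C8 by another. C2 is a stereocentre: it bears one hydrogen and a pyridyl group, attached through the ring carbon opposite the pyridine nitrogen, and it is bonded to N9 and C1. C6 is the methylene carbon of the ring, bonded to N3 and C8. C1 and C8 each bear one hydrogen. The pyridine ring carries no atom label, and none of its bonds stands among those that change.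

With C2-N9 and C6-N3 gone, the nitrogen pair leaves as a free molecule, and N3-N9 rises to a triple bond. In the carbon chain, C2-C1 rises to a double bond, C8-C6 rises to a double bond, and C1-C8 drops to a single bond. The open chain keeps the pyridyl group on C2, trans to C8 across C2-C1, and C6 is now a methylene end.

The geometries come from B3LYP-D3(BJ)/def2-SVP; the barriers, electronic energies in the gas phase, count from the reactant at its lowest located minimum. This step's barrier reads 5.9 kcal/mol at B3LYP-D3(BJ)/def2-SVP and 10.1 kcal/mol at ωB97M-V/def2-TZVP, a move by +4.2 kcal/mol. Eight of ten of the 326 steps of its class computed alike show a move between +2.5 kcal/mol and +4.4 kcal/mol, with a median of +3.3 kcal/mol: this step lies inside that span. Add the class's median to a barrier at B3LYP-D3(BJ)/def2-SVP: in eight of ten or more of these steps the sum lay within 1.1 kcal/mol of the barrier at ωB97M-V/def2-TZVP; on a next step of the class allow for as much. Held against this step: the sum, 9.2 kcal/mol, lies 0.9 kcal/mol from the barrier at ωB97M-V/def2-TZVP, 10.1 kcal/mol: inside the allowance.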